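What sits on the atoms of `Fc1cccc([N:2]2[C:4](c3ccccc3)=[CH:8][C:9](=[O:6])[C:10]2=[O:5])c1>>Fc1cccc(/[N:2]=[C:4](\c2ccccc2)[CH:8]=[C:9]=[O:6])c1.[C-:10]#[O+:5]`? The reactant holds a five-membered ring. C10 carries O5 as a carbonyl group and stands between N2 and C9. C9 carries O6 as another carbonyl group and is joined to C8, which bears one hydrogen. C8 is double-bonded to C4, which bears a phenyl group. N2 is joined to C4 and bears a fluorophenyl group.

What changes across the arrow? The step drawn here, read from left to right, is a loss of carbon monoxide from a pyrrole-2,3-dione to an imidoylketene. N2-C10 and C10-C9 break, and C10 leaves with O5. N2-C4 rises to a double bond, C8-C4 drops to a single bond, and C9-C8 rises to a double bond.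

What should this cost? The forecaster judged C10-C9 a weak link between two carbonyl carbons. The forecaster reasoned that N2-C10 should be strong because the nitrogen lone pair would donate into the carbonyl. The height of the barrier should then rest on that stronger bond. For the whole step, the forecaster reasoned that two sigma bonds would be lost and that the triple bond of carbon monoxide, a carbon-nitrogen pi bond and a ketene would be gained. The amide-type stabilization should not be fully repaid, so the step should be uphill in electronic energy. The conjugation of the open chain with its two aryl rings should temper this.

How high is the saddle point? What follows is electronic energy at ωB97M-V/def2-TZVP on geometries from B3LYP-D3(BJ)/def2-SVP in the gas phase wherever nothing else is named, with each barrier counted from the minimum at the reactant end of the path. The climb to the saddle point comes to a barrier of 39.6 kcal/mol in electronic energy above the minimum at the reactant end of the path at ωB97M-V/def2-TZVP//B3LYP-D3(BJ)/def2-SVP in the gas phase. On the height of this climb, the blind forecast of 36.0 kcal/mol for the barrier in electronic energy above the minimum at the reactant end of the path at ωB97M-V/def2-TZVP//B3LYP-D3(BJ)/def2-SVP in the gas phase came out 3.6 kcal/mol too low.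

What do the other kinds of energy make of the same saddle point? Zero-point energy is the vibrational energy that a molecule keeps even at absolute zero. Its inclusion brings a barrier of 36.3 kcal/mol in electronic energy with zero-point energy above the minimum at the reactant end of the path at ωB97M-V/def2-TZVP//B3LYP-D3(BJ)/def2-SVP in the gas phase. Enthalpy comes next, with a barrier of 37.1 kcal/mol in enthalpy above the minimum at the reactant end of the path at ωB97M-V/def2-TZVP//B3LYP-D3(BJ)/def2-SVP in the gas phase. Free energy gives a barrier of 34.7 kcal/mol in free energy (harmonic, 1 atm) above the minimum at the reactant end of the path at ωB97M-V/def2-TZVP//B3LYP-D3(BJ)/def2-SVP in the gas phase. Its other standard state gives a barrier of 34.7 kcal/mol in free energy (harmonic, 1 M) above the minimum at the reactant end of the path at ωB97M-V/def2-TZVP//B3LYP-D3(BJ)/def2-SVP in the gas phase. The treatment of the low modes gives a barrier of 35.3 kcal/mol in free energy (low modes after Grimme, 1 atm) above the minimum at the reactant end of the path at ωB97M-V/def2-TZVP//B3LYP-D3(BJ)/def2-SVP in the gas phase. That treatment in the other standard state gives a barrier of 35.3 kcal/mol in free energy (low modes after Grimme, 1 M) above the minimum at the reactant end of the path at ωB97M-V/def2-TZVP//B3LYP-D3(BJ)/def2-SVP in the gas phase.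

Where does the step lead? The step has a 24.3 kcal/mol reaction energy in electronic energy between the minima at the two ends of the path at ωB97M-V/def2-TZVP//B3LYP-D3(BJ)/def2-SVP in the gas phase. The blind forecast of 14.0 kcal/mol for the reaction energy in electronic energy between the minima at the two ends of the path at ωB97M-V/def2-TZVP//B3LYP-D3(BJ)/def2-SVP in the gas phase came out 10.3 kcal/mol too low. A second calculation yields a 32.8 kcal/mol reaction energy in electronic energy between the minima at the two ends of the path at B3LYP-D3(BJ)/def2-SVP in the gas phase.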